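The forecaster could see the two drawn structures, the bonds that change, and the method to be used; it saw no energy, no length and no charge from the calculation. The starting material is the open chain `[H]/N=[C:2](\[N:5]=[CH:8]\C)[NH:6]N`. The nitrogen N6 carries one hydrogen and an amino group, and it is bonded to C2. From C2 the chain runs on through N5 to C8, the carbon that bears a hydrogen and a methyl group. In the product `[H]/N=[C:2]1\[N-:5][C@@H:8](C)[N@@H+:6]1N` the atoms C2, N5, C8 and N6 make up a ring of four. N6-C8 is the new bond. No hydrogen changes its place, so the product is drawn with a positive formal charge on N6 and a negative one on N5.

From the structures alone, the forecaster reasoned that N6 swings over and attacks C8 as a nucleophile within the same molecule. It reasoned that closing so small a ring would force the angles at C2, N5 and C8 away from the values they like, and that the ring atoms would have to give up their conjugation. The forecaster thought that separating charge with no solvent around should be costly, and it mistakenly thought that the negative charge on N5 could spread only slightly toward the outer imine nitrogen, which in such an amidinate takes a substantial share of it. In the forecaster's view, N6 would be a weakened nucleophile because of its attachment to C2 and the amino nitrogen next to it. The methyl group on C8 was expected to make that carbon somewhat poorer as a target. The forecaster concluded that the product should lie above the starting material, so the transition state should look like the product, with the new bond already short. On the same reasoning the climb was expected to be a hard one.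

Now to what the calculation finds, beginning with geometry. The reacting atoms form a ring of four atoms at the saddle point, and the path has a single stage. The saddle point has a single imaginary frequency of 340i cm-1. The optimised structure there has N6-C8 at 1.87 Å at the transition state, to be set beside N6-C8 at 1.54 Å at the product end of the path. On this distance, the blind forecast of 1.70 Å for N6-C8 at the transition state is 0.17 Å shorter than the calculated value.

A word on bookkeeping comes next: the charges are IAO charges and the bond orders are of Wiberg's kind, in the IAO basis, at B3LYP-D3(BJ)/def2-SVP. The new contact shows a bond order of 0.55 for N6-C8 at the transition state, while its neighbour in the ring shows a bond order of 0.86 for N6-C2. The other two ring bonds come with a bond order of 1.27 for C8-N5 and a bond order of 1.30 for C2-N5. For the attacking nitrogen the computed values are N6 with a charge of -0.26 e at the reactant end of the path and N6 with a charge of -0.16 e at the transition state. The carbon it attacks goes from C8 with a charge of 0.07 e at the reactant end of the path to C8 with a charge of 0.18 e at the transition state. As a measure of progress, N6-C8 has covered 63% of the way to its product bond order. The blind forecast that the transition state would be late holds: the transition state is late.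

That leaves the energies, and for these what follows is electronic energy at ωB97M-V/def2-TZVP on geometries from B3LYP-D3(BJ)/def2-SVP in the gas phase wherever nothing else is named, with each barrier counted from the minimum at the reactant end of the path. Ring closure comes with a 35.3 kcal/mol reaction energy in electronic energy between the minima at the two ends of the path at ωB97M-V/def2-TZVP//B3LYP-D3(BJ)/def2-SVP in the gas phase. To get over the top, the molecule faces a barrier of 44.7 kcal/mol in electronic energy above the minimum at the reactant end of the path at ωB97M-V/def2-TZVP//B3LYP-D3(BJ)/def2-SVP in the gas phase. Against that number, the blind forecast of 40.0 kcal/mol for the barrier in electronic energy above the minimum at the reactant end of the path at ωB97M-V/def2-TZVP//B3LYP-D3(BJ)/def2-SVP in the gas phase lies 4.7 kcal/mol under the calculated value.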